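Groups on the reacting atoms, straight off the drawing: `C[C:3]#[N+:7][CH2-:8].COC(=O)C[C:4](C)=[CH2:5]>>COC(=O)C[C@@:4]1(C)[C:3](C)=[N:7][CH2:8][CH2:5]1`. As drawn, from left to right, this step is a 1,3-dipolar cycloaddition of a nitrile ylide to an alkene. In the ylide, C3 carries a methyl group and is triply bonded to N7, which holds the formal plus charge. N7 is singly bonded to C8, a methylene end with the formal minus charge. The alkene has its own methylene end at C5. Its other alkene carbon, C4, carries a methyl group and a methylene link to the methyl ester group. Now the bonds. C3-C4 forms, joining the methyl-bearing carbon of the ylide to the substituted alkene carbon. C8-C5 forms, joining the two methylene ends. C4-C5 drops to a single bond. The triple bond at N7 appears as a double bond in the product, which has no formal charges. That product, `COC(=O)C[C@:4]1(C)[CH2:5][CH2:8][N:7]=[C:3]1C`, is a five-membered ring of C3, N7, C8, C5 and C4. Its C4 has four carbon neighbours: the methyl group, the methylene link to the ester, C3 and C5. It is drawn with a defined configuration. A barrier is counted from the separated molecules; nothing was optimised in a solvent model: the gas-phase geometries are kept, and the energy in such a model is computed on them as they are; barriers are told in electronic energy, at B3LYP-D3(BJ)/def2-SVP. This step has a barrier of 2.0 kcal/mol in the gas phase and one of 4.6 kcal/mol in a conductor-like polarizable continuum model of acetonitrile, a shift of +2.6 kcal/mol with the change of medium. Looking at all 166 counted steps of this class, the barrier shifts by a median of +1.8 kcal/mol, in eight of ten steps by +0.8 kcal/mol to +2.7 kcal/mol; this step is one of the counted; it lies within that span. If a further step of this class is in question, add 1.8 kcal/mol to its barrier in the gas phase to estimate the one in the conductor-like model of acetonitrile; the margin on that is 1.0 kcal/mol (so far does the span reach from its median); the margin speaks of the shift alone and leaves open whether the continuum model is right; with 1.0 kcal/mol of margin on 1.8 kcal/mol, eight cases of ten share the sign of the shift, while its size runs from +0.8 kcal/mol to +2.7 kcal/mol. Worked through for this step, 2.0 kcal/mol plus 1.8 kcal/mol equals 3.8 kcal/mol; in the conductor-like model of acetonitrile the calculation finds 4.6 kcal/mol, so that 0.8 kcal/mol lies between the two, inside the margin; the barrier in the gas phase, left as it is, lies 2.6 kcal/mol from the value computed in the conductor-like model of acetonitrile.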